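At the saddle point, how far does the radical carbon stand from the alkene carbon it attacks?

I write the step down: `c1c(S(=O)(C2CC2)=O)ccc([C@H](CC2CCOCC2)C(Nc2scc(n2)[C:1](C)=[CH2:2])=O)c1.F[C:8](F)F>>c1([C@@H](C(=O)Nc2nc(cs2)[C:1]([CH2:2][C:8](F)(F)F)C)CC2CCOCC2)ccc(cc1)S(C1CC1)(=O)=O`. In kind, the step is an addition of a carbon radical to the unsubstituted end of a vinyl arene.

I read the labels. C1 carries a methyl group and a ring, and C1 is double-bonded to C2. C2 is the methylene end, with two hydrogens. C8 is the radical carbon of the trifluoromethyl radical, with three fluorines on it.

The ring has five atoms, sulfur and nitrogen among them. It also bears an amide nitrogen. The amide carbonyl is attached to a stereocentre. That centre carries a phenyl ring with a cyclopropyl sulfonyl group, and a methylene linked to a six-membered ring that holds oxygen.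

Now the bonds. C2-C8 forms. C2-C1 turns into a single bond. No bond breaks. In the product, C1 holds the unpaired electron.

So I have two questions about geometry. How long is the forming bond at the saddle point? Has the double bond stretched there?

The transition state shows C2-C8 measuring 2.55 Å at the saddle point and C2-C1 measuring 1.34 Å in the transition structure. For comparison, I note a C2-C1 separation of 1.33 Å at the path's start. On the other side, I note a C2-C1 distance of 1.50 Å at the path's product end and C2-C8 measuring 1.51 Å at the path's end.

Now the energy, and one note on it: numbers mean gas-phase free energy (low modes after Grimme, at 298 K and 1 atm), measured from the complex of both partners. The neural network potential OrbMol v2 provided the coordinates and energies.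

How high is the climb? I get a barrier of 3.3 kcal/mol. And where does the step finish? For the whole step I write down a reaction energy of -41.4 kcal/mol, from start to end of the path. Just one starting conformer and arrangement of the partners was followed. The potential imitates ωB97M-V in def2-TZVPD.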